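Here is the step, and you begin by reading the groups at its reacting atoms: `COC[N:1]=[N+:2]=[N-:3].c1coc(C[C:9]#[CH:4])n1>>COC[n:1]1[n:2][n:3][cH:4][c:9]1Cc1ncco1`. The step drawn here, read from left to right, is a 1,3-dipolar cycloaddition of an azide to an alkyne. Take the left side: what are the two molecules? One is the azide `COC[N:1]=[N+:2]=[N-:3]`, a chain of three nitrogens, N1, N2 and N3, with a formal plus charge on N2 and a formal minus charge on N3. What sits on N1? A methoxymethyl group, joined through its methylene carbon. The other molecule is the alkyne `[CH:4]#[C:9]Cc1ncco1`, and its two reacting carbons differ as drawn. C4 is the terminal carbon and carries one hydrogen. C9 carries a methylene group, which links it to an oxazole ring at the ring carbon between oxygen and nitrogen. Now the right side: what do you find there? One molecule, `COC[n:1]1[n:2][n:3][cH:4][c:9]1Cc1ncco1`, a triazole, with a five-membered ring of three nitrogens and two carbons. Which bonds are new? N1-C9 forms and N3-C4 forms. Which bonds are gone? The drawing shows no pair of bonded atoms coming apart. C9-C4, drawn triple on the left, stands as a ring bond on the right, and so do N1-N2 and N2-N3, drawn double on the left. The pairing as drawn puts N1 on C9, so the methoxymethyl group and the methylene group stand on adjacent ring atoms. Throughout this class two molecules become one; both reaction energies are taken between the separate, relaxed molecules of the two sides, the reactant side's energy being taken off the product side's; the level is B3LYP-D3(BJ)/def2-SVP in the gas phase, for geometries and harmonic frequencies too; free energies are for ideal gases at 298.15 K, each species at 1 atm. In electronic energy the reaction energy is -78.7 kcal/mol, in free energy -59.7 kcal/mol: this step's correction comes to +19.0 kcal/mol. Two molecules end as one, so free motion has turned into vibration: the entropy term alone comes to +15.0 kcal/mol; the rest of the correction, +4.0 kcal/mol, is zero-point energy and thermal enthalpy. Class aside, over 22,021 computed steps in which two molecules become one, none larger than 28 non-hydrogen atoms, the median of the corrections is +18.1 kcal/mol and four in five fall between +16.1 kcal/mol and +19.7 kcal/mol; so a step of no known class is estimated by its electronic reaction energy plus 18.1 kcal/mol, with 2.0 kcal/mol as the margin. That count is mostly of cycloadditions, though, and a whole class of any kind can lie outside its margin, often at about 15 kcal/mol. Within the class, over 427 counted steps, the correction has its median at +18.3 kcal/mol; +16.9 kcal/mol to +19.8 kcal/mol holds four of five; the step told here stands inside that range. The finer rule puts the reaction energy in free energy of a further step of the class at its electronic reaction energy plus 18.3 kcal/mol, margin 1.5 kcal/mol, that range's farthest reach from its median; the two margins come from how far the corrections scatter; the error of the level itself is in neither. On this step, by the count of molecules alone, -78.7 kcal/mol plus 18.1 kcal/mol gives -60.6 kcal/mol, 0.9 kcal/mol from the computed -59.7 kcal/mol: inside the count's margin of 2.0 kcal/mol. With the class known, -78.7 kcal/mol plus 18.3 kcal/mol comes to -60.4 kcal/mol, which leaves 0.7 kcal/mol to the computed -59.7 kcal/mol, inside the class's margin of 1.5 kcal/mol; the nearer estimate is the class's.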